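What exactly changes when this sulfide meets this peracid?

Take the two molecules as drawn, and look at what sits on the reacting atoms: `COC(=O)C[S:1]C.C1CC1[C:7](=[O:6])[O:2][OH:5]>>COC(=O)C[S@:1](C)=[O:5].C1CC1[C:7]([OH:6])=[O:2]`. As drawn, from left to right, this step is an oxidation of a sulfide or thiophene at sulfur by a peracid.

Begin on the left with the sulfide. Its sulfur, S1, carries two carbon groups: a methyl group on one side and a methylene carbon on the other. That methylene carbon bears a methyl ester, which places the ester group one carbon away from S1.

Now the peracid. It has a cyclopropane ring of three carbons. That ring is joined to C7, the carbon of the peracid group. C7 holds O6 by a double bond and O2 by a single bond. O2 is joined by a single bond to O5, and O5 carries H5. The reacting end of this molecule is therefore a chain of two oxygens that ends in a hydrogen, attached to a carbon with a double bond to oxygen.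

With those atoms in view, compare the two sides of the arrow. Two bonds form, two break, and two change their order. S1-O5 forms, and this gives the sulfur an oxygen that it lacks on the left. O5-O2 breaks, and O5-H5 breaks as well, which parts O5 from both of the atoms it held in the peracid. H5-O6 forms, and O6 becomes a hydroxyl oxygen. O2-C7 rises to a double bond, and C7-O6 drops to a single bond.

On the right stands a sulfoxide, with S1 drawn in a defined configuration, beside a carboxylic acid. The ester group, the methyl group and the cyclopropane ring carry over untouched.

Counted from the separated molecules; in this class two molecules meet at the saddle point; all at B3LYP-D3(BJ)/def2-SVP, geometries and harmonic frequencies too, as ideal gases at 298.15 K and 1 atm each. A Gibbs free energy of activation adds to the electronic barrier the changes in zero-point energy, thermal enthalpy and, times minus the temperature, entropy. 2.3 kcal/mol in electronic energy, 14.8 kcal/mol in free energy: a correction of +12.5 kcal/mol. The entropy term alone comes to +12.6 kcal/mol: at the saddle point two molecules move as one unit, and free motion has turned into vibration. Four in five of 69 counted reactions of the class show a correction from +9.8 kcal/mol to +11.9 kcal/mol, median +10.5 kcal/mol; here it lies over that range. For a further reaction of the class: its electronic barrier plus 10.5 kcal/mol, margin 1.4 kcal/mol: enough in at least four of five counted reactions. Here: 12.8 kcal/mol by the sum, 14.8 kcal/mol by the calculation: 2.0 kcal/mol apart, outside the margin.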